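Student: When the proton in `[H]/[O+:8]=[C:7](\N[O-:6])C(=C)C(=C)C` moves from one oxygen to the other, how does that move look along the path, and how high is the hill?

Tutor: Look at the ring of atoms in which everything happens. Start at H8, go to O8, on to C7, then to the nitrogen, then to O6, and from O6 back to H8. That makes five atoms, and the transition state has just this ring. With labels the reactant is `C=C(C)C(=C)/[C:7](N[O-:6])=[O+:8]/[H]`. O8 carries the proton and a formal positive charge, while O6 on the nitrogen carries a formal negative charge. The two vinylidene units and the methyl group of the side chain attached to C7 appear unchanged on both sides of the equation.

Now read off the bonds. O6-H8 forms. O8-H8 breaks. In the product `C=C(C)C(=C)[C:7](N[OH:6])=[O:8]` both formal charges are gone, and the oxygen on nitrogen holds the proton.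

That leaves several questions. Where does H8 stand between the two oxygens at different places on the way? Where on the path does the transition state lie? How do the two bonds to H8 compare there? And how high is the barrier?

Two conventions are needed: the bond orders are of Wiberg's kind, in the IAO basis and the charges are IAO charges. For the energies, energies are given in electronic energy at B3LYP-D3(BJ)/def2-SVP in the gas phase, unless something else is named, and a barrier is counted from the minimum at the reactant end of the path.

Begin near the reactant end and watch the two distances from H8 to its oxygens: at 26% of the stretch of the path in which the bonds change the electronic energy at B3LYP-D3(BJ)/def2-SVP in the gas phase is 1.3 kcal/mol above the minimum at the reactant end of the path, with O6-H8 at 1.49 Å (bond order 0.26), O8-H8 at 1.07 Å (0.60).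

Next, ask where the top of the hill is. The calculation finds that the transition state comes at 36% of the stretch of the path in which the bonds change. Measured on the bonds themselves, judged by how far the bond changes have come, the transition state is early. As for the two bonds to H8, at the transition state, O6-H8 and O8-H8 are about equally far along. You may also ask whether the proton pauses anywhere on its way; the calculation finds that the path has a single stage.

Now the height. For the top of the path the calculation gives a 1.8 kcal/mol barrier in electronic energy above the minimum at the reactant end of the path at B3LYP-D3(BJ)/def2-SVP in the gas phase. On the same geometries, a second method gives a 1.3 kcal/mol barrier in electronic energy above the minimum at the reactant end of the path at ωB97M-V/def2-TZVP//B3LYP-D3(BJ)/def2-SVP in the gas phase.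

Finally, go to the product end and look again at the same two distances, and at the energy that goes with them. There the calculation shows that at 99% of the stretch of the path in which the bonds change the electronic energy at B3LYP-D3(BJ)/def2-SVP in the gas phase is -10.5 kcal/mol above the minimum at the reactant end of the path, with O6-H8 at 1.00 Å (bond order 0.75), O8-H8 at 1.77 Å (0.11).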